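Which bonds have to be made, and which broken, in `C[N:7]=[N+:3]=[N-:9].Fc1ccccc1[C:6]#[CH:4]>>C[n:7]1[n:3][n:9][c:6](-c2ccccc2F)[cH:4]1`?

As drawn, from left to right, this step is a 1,3-dipolar cycloaddition of an azide to an alkyne.

Two bonds form: N7-C4 and N9-C6. None breaks: each pair of atoms bonded on the left is still bonded on the right.

What are the two molecules on the left? `C[N:7]=[N+:3]=[N-:9]` is methyl azide, a chain of three nitrogens, N7, N3 and N9, drawn with two double bonds, a formal positive charge on N3 and a formal negative charge on N9. `[CH:4]#[C:6]c1ccccc1F` is an alkyne whose triple bond, C4-C6, stands at the end of the molecule.

What stands on the right? `C[n:7]1[cH:4][c:6](-c2ccccc2F)[n:9][n:3]1` is a single molecule, a triazole, whose ring of five atoms runs N7, N3, N9, C6, C4 and closes through the new bond N7-C4. It is drawn with no formal charges. N7-N3, N3-N9 and C4-C6 appear there as ring bonds, in place of the double and triple bonds of the left side.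

What sits at the reacting atoms? N7 carries the methyl group and C4 a hydrogen, and these two atoms are the ones that meet in N7-C4. N9 is the bare end of the azide, and C6 carries a benzene ring, with the fluorine on the ring carbon next to the one bonded to C6; these two meet in N9-C6.

Throughout this class two molecules become one; for both reaction energies the reactant side's energy is taken off the product side's: a difference between the separate, relaxed molecules of the two sides; energies, geometries and harmonic frequencies alike come from B3LYP-D3(BJ)/def2-SVP, gas phase.

The correction of this step is +5.0 kcal/mol: its reaction energy is -78.3 kcal/mol in electronic energy and -73.3 kcal/mol with zero-point energy.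

The correction is a change in zero-point energy, the energy that every vibration keeps even at absolute zero: one molecule made from two has more vibrations than the two had together.

Taking every class together, over 22,029 computed steps in which two molecules become one, none larger than 28 non-hydrogen atoms, +4.5 kcal/mol is the median correction, and from +3.4 kcal/mol to +5.6 kcal/mol lie four in five; for a similar step of a class not counted here: add 4.5 kcal/mol to its electronic reaction energy; margin 1.1 kcal/mol. That margin comes from the classes counted, most of them cycloadditions, and holds less often outside them.

In this one class 427 steps are counted: median correction +4.9 kcal/mol, four fifths of them between +4.3 kcal/mol and +5.3 kcal/mol; this step's own correction lies inside that range.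

For a further step of the class: add 4.9 kcal/mol to its electronic reaction energy to obtain the one with zero-point energy; margin 0.6 kcal/mol, as far as that range reaches from the median; the two margins come from how far the corrections scatter; the error of the level itself is in neither.

On this step the coarser rule gives -73.8 kcal/mol against -73.3 kcal/mol computed: 0.5 kcal/mol apart, inside the coarser rule's margin of 1.1 kcal/mol.

With the class's median instead, -78.3 kcal/mol plus 4.9 kcal/mol makes -73.4 kcal/mol, 0.1 kcal/mol away from the computed -73.3 kcal/mol, inside the class's margin of 0.6 kcal/mol; the nearer estimate is the class's.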